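`O=c1o[cH:8][c:1](-c2ccccc2)[cH:4][cH:5]1.Br[C:2]#[CH:9]>>O=C1O[C@@H:8]2[C:1](c3ccccc3)=[CH:4][C@H:5]1[C:2](Br)=[CH:9]2`

`O=c1o[cH:8][c:1](C(F)(F)F)[cH:4][cH:5]1.Br[C:2]#[CH:9]>>O=C1O[C@@H:8]2[C:1](C(F)(F)F)=[CH:4][C@H:5]1[C:2](Br)=[CH:9]2`

The two reactions drawn here belong to one class: read from left to right, each is a Diels-Alder reaction of a 2-pyrone with an alkyne.

One group is all that separates the two structures: C1 of the pyrone carries a phenyl ring in the phenyl member and a trifluoromethyl group in the trifluoromethyl member. Everything else in the drawings is shared, and these notes cover both members from here on. The pyrone is a six-membered ring of five carbons and one oxygen, with the carbonyl carbon right beside the ring oxygen. Going round from that oxygen, the ring runs C8, C1, C4, C5 and back to the carbonyl carbon. The partner is the alkyne C2-C9, with bromine on C2 and hydrogen on C9.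

Two bonds form: C5-C2 and C8-C9. Nothing breaks. The alkyne ends up spanning the ring from C5 across to C8. In the same step C4-C1 rises to a double bond, C5-C4 and C1-C8 each drop to a single bond, and the triple bond C2-C9 ends up as a double bond.

The varied group sits on C1, an atom that forms no new bond of its own. C1 stands directly next to C8, one of the two atoms that does.

Each product is a bridged bicycle with C5 and C8 as bridgeheads, joined by three two-atom bridges: the carbonyl carbon with the ring oxygen, C1 with C4, and C2 with C9. Bromine stays on C2, and the varied group stays on C1.

For either member a barrier is the height above the separated molecules; one set of geometries, from the gas phase, serves both media; at 1.0 kcal/mol or less a gap counts as too close to call; the numbers compared are electronic energies at B3LYP-D3(BJ)/def2-SVP.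

In the gas phase the calculation gives 17.9 kcal/mol for the phenyl member and 18.6 kcal/mol for the trifluoromethyl member; at 0.7 kcal/mol apart the two are too close to call.

The phenyl member's barrier stands at 18.1 kcal/mol and the trifluoromethyl member's at 19.2 kcal/mol in a conductor-like polarizable continuum model of acetonitrile: the phenyl member has the lower one, by 1.1 kcal/mol.

From the gas phase to the conductor-like model of acetonitrile the phenyl member's barrier moves by +0.2 kcal/mol and the trifluoromethyl member's by +0.6 kcal/mol; the trifluoromethyl member's barrier less the phenyl member's makes a gap of +0.7 kcal/mol before the change and of +1.1 kcal/mol after, a move of 0.4 kcal/mol.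

Across 533 counted pairs of 315 reactions in this class, the same change of medium moves a barrier by 1.2 kcal/mol in the median and a pair's gap by 0.5 kcal/mol, sizes without sign; eight of ten gaps move by 0.9 kcal/mol or less; the order that is called in the gas phase, in 344 pairs, stands in the conductor-like model of acetonitrile in 308, is turned round in none and is too close to call in 36; this pair is one of those counted.

Turning to a further pair of the class, the gap in the gas phase stands for the gap in the conductor-like model of acetonitrile, give or take 0.9 kcal/mol in eight cases of ten; against a gap's 0.5 kcal/mol, a barrier's own median move is 1.2 kcal/mol: twice as much or more; none of these numbers says how accurate the continuum model is.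

For this pair the gap's move is 0.4 kcal/mol: within the 0.9 kcal/mol of eight in ten; and an order that cannot be called in the gas phase is called in the conductor-like model of acetonitrile: the lower barrier is the phenyl member's.

How often such an estimate holds was counted on some computed cases of the class; for further cases it may hold less often.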